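The question is which bonds change in `O=[C:7]=[CH2:3].FC[C:6]#[CH:1]>>O=[C:7]1[CH2:3][C:6](CF)=[CH:1]1` and what barrier that step carries.

On the ketene, C7 bears the oxygen and is doubly bonded to C3, and C3 is a methylene end with two hydrogens. On the alkyne, C6 bears the fluoromethyl group, and C1 is the terminal carbon with one hydrogen. The fluorine stands on the carbon next to C6, one bond away from the triple bond, and it is attached to neither alkyne carbon.

As drawn, from left to right, this step is a [2+2] cycloaddition of a ketene with an alkyne to a cyclobutenone.

Two bonds form, and each joins a carbon of the ketene to a carbon of the alkyne. C3-C6 forms between the methylene end and the alkyne carbon that bears the fluoromethyl group. C7-C1 forms between the carbon that bears the oxygen and the terminal alkyne carbon. The pairing is crossed in this way: the substituted alkyne carbon goes to the methylene end, and the hydrogen-bearing alkyne carbon goes to the oxygen-bearing carbon. C3-C7 drops to a single bond. C1-C6 drops to a double bond. The carbon-oxygen double bond is drawn the same on both sides, and no hydrogen changes its carbon.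

The product has a new four-membered carbon ring in which C7 bears the oxygen, C3 bears two hydrogens, C6 bears the fluoromethyl group and C1 bears one hydrogen, with C1-C6 as the ring's double bond.

The geometries come from B3LYP-D3(BJ)/def2-SVP; the barriers, electronic energies in the gas phase, count from the separated molecules. From B3LYP/def2-SVP to B3LYP-D3(BJ)/def2-SVP this step's barrier goes from 28.5 kcal/mol to 24.2 kcal/mol: by -4.3 kcal/mol. The 33 steps of its class computed alike show -6.1 kcal/mol in the median for that change, eight of ten between -8.1 kcal/mol and -4.7 kcal/mol: this step lies over the upper end of that span. A next step of this class computed alike: its barrier at B3LYP/def2-SVP plus the class's median, give or take 2.0 kcal/mol, is what to expect at B3LYP-D3(BJ)/def2-SVP: it held in eight of ten or more of these steps. On this step itself 28.5 kcal/mol with the median added gives 22.4 kcal/mol, 1.8 kcal/mol from the 24.2 kcal/mol at B3LYP-D3(BJ)/def2-SVP: within that allowance; the allowance is the longer of the span's two sides, so a step beyond the span's nearer end can still lie within the allowance; taken as it is, the barrier at B3LYP/def2-SVP misses that at B3LYP-D3(BJ)/def2-SVP by 4.3 kcal/mol; this step is one of the 33 steps counted.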